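In `n1c2n(c(c(C[CH:6]=[CH2:2])c1OC)C)cc(-c1noc(C)n1)n2.[O-:8][N+:3]#[C:1]C1CCCCC1>>c1(nc2nc(-c3noc(C)n3)cn2c(C)c1C[C@@H:6]1[CH2:2][C:1](=[N:3][O:8]1)C1CCCCC1)OC`, the bonds to be made are C2-C1 and C6-O8, and no bond is drawn as broken. The drawing shows a cycloaddition of a nitrile oxide to a terminal alkene.

What else differs between the two sides as drawn? C2-C6, the double bond of the substrate, becomes a single bond. C1-N3 is a triple bond in the cyclohexyl nitrile oxide and a double bond in the product. The product carries a new five-membered ring with one nitrogen and one oxygen in it.

Which groups stand on the reacting atoms? C2 is the terminal methylene end of the alkene and bears only hydrogens. C6 bears one hydrogen and a methylene link to a six-membered ring, which is fused to a five-membered one. The ring carbons on each side of that link bear a methoxy group and a methyl group. C1 bears the cyclohexyl ring, and O8 carries the formal negative charge beside the positive N3. OrbMol v2 (a neural network potential) gave both energies and geometries. The potential approximates ωB97M-V/def2-TZVPD. Energies and geometries both carry a correction from a small network trained on related steps at the potential's target DFT level.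

How long are the new bonds at the saddle point? The saddle point shows lengths of 2.17 Å for C2-C1 and 2.33 Å for C6-O8. For comparison, the computation returns C2-C1 of length 1.51 Å at the path's end and C6-O8 at 1.45 Å at the path's product end.

Throughout, Wiberg bond orders and charges are from GFN2-xTB. How far has each bond changed at the saddle point? The new pair shows C2-C1 with a bond order of 0.26 at the saddle and C6-O8 with a bond order of 0.17. Beside them, the same structure has C2-C6 with a bond order of 1.71, C1-N3 with a bond order of 2.12 and N3-O8 with a bond order of 1.34.

Which partner gives electrons to the other? The substrate has given up electron density at the saddle point, and the cyclohexyl nitrile oxide has taken up electron density at the transition state.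

How high is the step, and what separates its two sides in energy? Here values are gas-phase electronic energy, counted from the separate molecules. This step has a 6.2 kcal/mol barrier. The two sides are set apart by an energy change of -57.0 kcal/mol between the isolated, relaxed molecules of both sides. A single initial conformer lies behind the barrier.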